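In `[H]/N=[C:8](N)\[C:2](C)=[N:9]\O>>[H]/N=[C:8](N)\[N+:9](O)=[C-:2]\C` the bond C8-N9 has to be made and the bond C8-C2 has to be broken. A carbon-nitrogen bond forms and a carbon-carbon bond breaks: this pattern the step shares with the other members of its class, steps that start from one molecule, all from two public data sets, all recomputed alike. The sorting looks at the changing bonds and at which of them share an atom, at nothing beyond in the molecule; the members hold up to 10 non-hydrogen atoms. The reactant is one open-chain molecule of seven non-hydrogen atoms, and it carries no formal charges. Its two central carbons, C8 and C2, are joined by the single bond that has to break. C8 is the carbon of an amidine group: it bears an imino group, with one hydrogen on the nitrogen, and an amino group, and its third neighbour is C2. C2 is the carbon of an oxime: it bears a methyl group and is doubly bonded to N9, and N9 carries a hydroxy group. C8 and N9 are both attached to C2 in the reactant, so the new bond joins two atoms that have C2 between them. In the product, the amidine carbon C8 is bonded to N9 and the link from C8 to C2 is gone. N9 now bears C8, the hydroxy group and the double bond to C2, and it has a formal positive charge. C2 now has the methyl group and N9 as its two neighbours, and it has a formal negative charge. Both barriers are electronic energies in the gas phase, counted from the minimum at the reactant end of the path, on geometries from B3LYP-D3(BJ)/def2-SVP. At M06-2X/def2-TZVP this step's barrier is 76.7 kcal/mol, at ωB97M-V/def2-TZVP 76.0 kcal/mol: a move by -0.7 kcal/mol. Eight of ten of the 297 steps of its class computed alike show a move between -1.4 kcal/mol and +2.3 kcal/mol, with a median of -0.6 kcal/mol: this step lies inside that span. A median move of -0.6 kcal/mol is less than the scatter around it: the allowance counts for more than the median; take the barrier at M06-2X/def2-TZVP of a next step computed alike and add the median of its class; the barrier at ωB97M-V/def2-TZVP should lie within 2.9 kcal/mol of that: of the steps counted, eight of ten or more bear that out. This step's own barriers, 76.7 kcal/mol at M06-2X/def2-TZVP and 76.0 kcal/mol at ωB97M-V/def2-TZVP, differ by 0.7 kcal/mol; the class's median added gives a sum of 76.1 kcal/mol, 0.1 kcal/mol away: within the allowance. This step is itself among the 297 steps counted.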